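Let us put the step on the board and read it slowly: `CS(=O)(=O)[N:3]=[N+:8]=[N-:9].CC/[CH:5]=[CH:1]/[N+](=O)[O-]>>CC[C@H:5]1[N:9]=[N:8][N:3](S(C)(=O)=O)[C@@H:1]1[N+](=O)[O-]`. On the azide, N3 carries the methylsulfonyl group, N8 stands in the middle of the nitrogen chain, and N9 is the terminal atom. On the alkene, C1 carries the nitro group and C5 carries the ethyl group. Two bonds form, N3-C1 and N9-C5, and the atoms N3, N8, N9, C5 and C1 close a ring of five atoms. C1-C5 drops to a single bond, and so does N3-N8.

The step drawn here, read from left to right, is a 1,3-dipolar cycloaddition of an azide to an alkene.

Now our question for this morning: how high is the barrier of this one saddle point? What happens to that figure when we change the kind of energy, then the level, then the medium? We need a convention before we write anything down: unless something else is named, an energy here is an electronic energy at ωB97M-V/def2-TZVP on geometries from B3LYP-D3(BJ)/def2-SVP in the gas phase and a barrier is counted from the separated molecules. On that footing the calculation places the step at a barrier that comes to 20.6 kcal/mol above the separated molecules, in electronic energy at ωB97M-V/def2-TZVP//B3LYP-D3(BJ)/def2-SVP in the gas phase.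

Let us go through the kinds of energy one at a time. With zero-point energy counted, we have a barrier that comes to 21.8 kcal/mol above the separated molecules, in electronic energy with zero-point energy at ωB97M-V/def2-TZVP//B3LYP-D3(BJ)/def2-SVP in the gas phase. Enthalpy comes next, and we write down a barrier that comes to 21.2 kcal/mol above the separated molecules, in enthalpy at ωB97M-V/def2-TZVP//B3LYP-D3(BJ)/def2-SVP in the gas phase. For the harmonic free energy, the board now carries a barrier that comes to 35.6 kcal/mol above the separated molecules, in free energy (harmonic, 1 atm) at ωB97M-V/def2-TZVP//B3LYP-D3(BJ)/def2-SVP in the gas phase.

A word on the soft vibrations: the treatment after Grimme gives each vibration an entropy between that of a harmonic oscillator and that of a free rotor, the softer the vibration the closer to the rotor, while zero-point energy and enthalpy stay harmonic. That treatment yields a barrier that comes to 36.2 kcal/mol above the separated molecules, in free energy (low modes after Grimme, 1 atm) at ωB97M-V/def2-TZVP//B3LYP-D3(BJ)/def2-SVP in the gas phase.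

The standard state comes next. The harmonic treatment gives a barrier that comes to 33.7 kcal/mol above the separated molecules, in free energy (harmonic, 1 M) at ωB97M-V/def2-TZVP//B3LYP-D3(BJ)/def2-SVP in the gas phase. Beside it we place a barrier that comes to 34.3 kcal/mol above the separated molecules, in free energy (low modes after Grimme, 1 M) at ωB97M-V/def2-TZVP//B3LYP-D3(BJ)/def2-SVP in the gas phase.

What do other levels give on the same structures? Keeping the structures of the saddle point and of the minima on both sides as B3LYP-D3(BJ)/def2-SVP gave them, the barrier in electronic energy above the separated molecules in the gas phase is 11.6 kcal/mol at B3LYP-D3(BJ)/def2-SVP, 21.5 kcal/mol at B3LYP/6-31G(d), 16.1 kcal/mol at M06-2X/6-31G(d), 11.7 kcal/mol at PBE0-D3(BJ)/def2-SVP and 20.6 kcal/mol at ωB97M-V/def2-TZVP. Let us take the comparisons in turn. Set against B3LYP-D3(BJ)/def2-SVP, B3LYP/6-31G(d)//B3LYP-D3(BJ)/def2-SVP raises the barrier, counted from the separated molecules, by 9.9 kcal/mol; both barriers are in electronic energy in the gas phase. Next, set against B3LYP-D3(BJ)/def2-SVP, M06-2X/6-31G(d)//B3LYP-D3(BJ)/def2-SVP raises the barrier, counted from the separated molecules, by 4.5 kcal/mol; both barriers are in electronic energy in the gas phase. Finally, set against B3LYP-D3(BJ)/def2-SVP, PBE0-D3(BJ)/def2-SVP//B3LYP-D3(BJ)/def2-SVP moves the barrier, counted from the separated molecules, by 0.1 kcal/mol: the two values count as about the same; both barriers are in electronic energy in the gas phase.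

The medium is the last thing on our list, with two continuum models for each of two solvents. Going from the gas phase to a conductor-like polarizable continuum model of toluene at B3LYP-D3(BJ)/def2-SVP, in electronic energy, raises the barrier, counted from the separated molecules, by 2.5 kcal/mol, and going from the gas phase to the SMD (solvation model based on density) continuum model of toluene at B3LYP-D3(BJ)/def2-SVP, in electronic energy, raises the barrier, counted from the separated molecules, by 1.7 kcal/mol. Likewise, going from the gas phase to a conductor-like polarizable continuum model of acetonitrile at B3LYP-D3(BJ)/def2-SVP, in electronic energy, raises the barrier, counted from the separated molecules, by 4.5 kcal/mol, and going from the gas phase to the SMD (solvation model based on density) continuum model of acetonitrile at B3LYP-D3(BJ)/def2-SVP, in electronic energy, raises the barrier, counted from the separated molecules, by 3.2 kcal/mol.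

Where does the step lead once the ring is closed? The step has a reaction energy that comes to -16.6 kcal/mol between the minima at the two ends of the path, in electronic energy at B3LYP-D3(BJ)/def2-SVP in the gas phase. It also has a reaction energy that comes to -23.6 kcal/mol between the minima at the two ends of the path, in electronic energy at ωB97M-V/def2-TZVP//B3LYP-D3(BJ)/def2-SVP in the gas phase.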